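`C[C:1]#[C:6][CH2:3][N@@+:2](C)(c1ccc([N+](=O)[O-])cc1)[O-:4]`

The question is this: in six molecules that differ only in the group on N2, which bonds change in the reaction they share, and which computed quantity changes from member to member along with the barrier?

Each reactant has four substituents on N2, which bears a positive formal charge: O4, which bears a negative formal charge; a methyl group; the methylene carbon C3; and the group that varies. C3 is bonded to C6, C6 is joined to C1 by a triple bond, and C1 carries a methyl group. The 4-nitrophenyl member shows all of this as drawn: `C[C:1]#[C:6][CH2:3][N@@+:2](C)(c1ccc([N+](=O)[O-])cc1)[O-:4]>>C[C:1](=[C:6]=[CH2:3])[O:4][N:2](C)c1ccc([N+](=O)[O-])cc1`. Reading across the arrow, O4 keeps its bond to N2 and takes on a new bond to C1, so C1-O4 forms. C3-N2 breaks, and C3 ends as a terminal methylene. C1-C6 is a triple bond in the reactant and a double bond in the product, and C6-C3 rises to a double bond. The chain C1, C6, C3 thus carries two double bonds in a row. Both formal charges are gone in the product `[CH2:3]=[C:6]=[C:1](C)[O:4][N:2](C)c1ccc([N+](=O)[O-])cc1`, where N2 is bonded to O4 by a single bond and keeps its methyl group and the varied group. Every member makes these same changes at the same labelled atoms, within one step.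

The members differ at one place only, the group on N2. That group stays on the nitrogen that gives up C3, and it is bonded to none of C1, C3, C6 or O4. What stands next to N2 as drawn divides the six into two sets. In five members a carbon of a benzene ring is bonded directly to N2. In the benzyl member, `C[C:1]#[C:6][CH2:3][N@+:2](C)([O-:4])Cc1ccccc1`, a methylene group stands between N2 and the ring, and that ring carries no further group. The five directly bonded rings divide again by the place of their substituents. The 4-nitrophenyl, 4-cyanophenyl and 4-bromophenyl members each carry one group on the ring carbon opposite the one bonded to N2: a nitro group, a cyano group and a bromine atom. The 3-nitrophenyl member, `C[C:1]#[C:6][CH2:3][N@+:2](C)([O-:4])c1cccc([N+](=O)[O-])c1`, has its nitro group on a ring carbon two bonds away from the one bonded to N2. The 3,5-difluorophenyl member, `CC#CC[N@+](C)([O-])c1cc(F)cc(F)c1`, has a fluorine atom on each of the two such carbons. The 4-nitrophenyl and 3-nitrophenyl members therefore form a pair: one group, two ring positions.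

Unless something else is named, an energy here is an electronic energy at ωB97M-V/def2-TZVP on geometries from B3LYP-D3(BJ)/def2-SVP in the gas phase and a barrier is counted from the reactant at its lowest located minimum. Bond orders are Wiberg bond orders in the IAO basis, at B3LYP-D3(BJ)/def2-SVP.

Three things are open: what the reaction energy does as the group on N2 changes, how high each barrier is, and how far the bonds that form and break have come at the transition state. The reaction energy comes first. What does each member release on going from reactant to product? In rising order of the reaction energy in electronic energy between the reactant and the product, each at its lowest located minimum at ωB97M-V/def2-TZVP//B3LYP-D3(BJ)/def2-SVP in the gas phase: the 4-cyanophenyl member, -18.9 kcal/mol, and the 4-nitrophenyl member, -18.9 kcal/mol, about the same; the 3,5-difluorophenyl member, -17.6 kcal/mol, and the 4-bromophenyl member, -17.5 kcal/mol, about the same; the 3-nitrophenyl member, -16.1 kcal/mol; the benzyl member, -10.8 kcal/mol.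

With these six values side by side, does the barrier run with them? Across the series the barrier in electronic energy above the reactant at its lowest located minimum at ωB97M-V/def2-TZVP//B3LYP-D3(BJ)/def2-SVP in the gas phase goes up as the reaction energy in electronic energy between the reactant and the product, each at its lowest located minimum at ωB97M-V/def2-TZVP//B3LYP-D3(BJ)/def2-SVP in the gas phase goes up. A line through the 6 members gives the barrier in electronic energy above the reactant at its lowest located minimum at ωB97M-V/def2-TZVP//B3LYP-D3(BJ)/def2-SVP in the gas phase a slope of 0.6 kcal/mol per kcal/mol against the reaction energy in electronic energy between the reactant and the product, each at its lowest located minimum at ωB97M-V/def2-TZVP//B3LYP-D3(BJ)/def2-SVP in the gas phase, with r squared 0.96 and a scatter of 0.3 kcal/mol. The benzyl member, with its methylene group between N2 and the ring, gives that line a test. A line against the reaction energy in electronic energy between the reactant and the product, each at its lowest located minimum at ωB97M-V/def2-TZVP//B3LYP-D3(BJ)/def2-SVP in the gas phase that was fitted without the benzyl member puts the barrier in electronic energy above the reactant at its lowest located minimum at ωB97M-V/def2-TZVP//B3LYP-D3(BJ)/def2-SVP in the gas phase of that member at 22.8 kcal/mol, which came out 1.4 kcal/mol too low.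

The barriers themselves come next, starting with the pair that carries the nitro group at two ring positions. The barrier in electronic energy above the reactant at its lowest located minimum at ωB97M-V/def2-TZVP//B3LYP-D3(BJ)/def2-SVP in the gas phase for the 4-nitrophenyl member, 19.1 kcal/mol, is lower than that for the 3-nitrophenyl member, 20.7 kcal/mol. Next, the barrier in electronic energy above the reactant at its lowest located minimum at ωB97M-V/def2-TZVP//B3LYP-D3(BJ)/def2-SVP in the gas phase for the 4-cyanophenyl member, 19.8 kcal/mol, and that for the 3,5-difluorophenyl member, 19.5 kcal/mol, are about the same. The ring with the bromine atom comes with a barrier for the 4-bromophenyl member of 20.1 kcal/mol in electronic energy above the reactant at its lowest located minimum at ωB97M-V/def2-TZVP//B3LYP-D3(BJ)/def2-SVP in the gas phase. One member remains, the one with the methylene group between N2 and the ring. The highest barrier in electronic energy above the reactant at its lowest located minimum at ωB97M-V/def2-TZVP//B3LYP-D3(BJ)/def2-SVP in the gas phase in the series is 24.3 kcal/mol, for the benzyl member. Across the six, the calculation finds a range of 5.2 kcal/mol between the lowest and the highest value of the barrier in electronic energy above the reactant at its lowest located minimum at ωB97M-V/def2-TZVP//B3LYP-D3(BJ)/def2-SVP in the gas phase in the series.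

Does the reaction energy go along with the barrier when the members are compared in pairs?

Among the six members, in every pair that differs in both, the lower barrier in electronic energy above the reactant at its lowest located minimum at ωB97M-V/def2-TZVP//B3LYP-D3(BJ)/def2-SVP in the gas phase goes with the lower reaction energy between the reactant and the product, each at its lowest located minimum.

Next comes the geometry at the transition state. Two distances describe each saddle point: C1-O4, for the bond that forms, and C3-N2, for the bond that breaks. The optimised structures have 2.77 Å for C1-O4 and 1.96 Å for C3-N2 at the transition state of the 4-nitrophenyl member, 2.68 Å for C1-O4 and 1.98 Å for C3-N2 at the transition state of the 3-nitrophenyl member and 2.68 Å for C1-O4 and 1.99 Å for C3-N2 at the transition state of the 4-cyanophenyl member. The other three have 2.66 Å for C1-O4 and 1.98 Å for C3-N2 at the transition state of the 3,5-difluorophenyl member, 2.63 Å for C1-O4 and 1.99 Å for C3-N2 at the transition state of the 4-bromophenyl member and 2.15 Å for C1-O4 and 2.02 Å for C3-N2 at the transition state of the benzyl member.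

And the C1-O4 distance at the transition state?

Among the six members, in every pair that differs in both, the lower barrier in electronic energy above the reactant at its lowest located minimum at ωB97M-V/def2-TZVP//B3LYP-D3(BJ)/def2-SVP in the gas phase goes with the longer C1-O4 distance at the transition state; in one further pair the barrier differs though that distance does not.

The next quantity is the progress of the bonds. In rising order of the mean share of their change in bond order that the forming and breaking bonds have made at the transition state: the 4-nitrophenyl member, 25%, and the 3,5-difluorophenyl member, 27%, and the 3-nitrophenyl member, 27%, and the 4-cyanophenyl member, 27%, and the 4-bromophenyl member, 28%, about the same; the benzyl member, 37%. Where on the path does the saddle point stand? The transition state is early in all six members. Which of the two bonds has come further, in the member with the nitro group opposite N2 and in the member with the methylene group? At the transition state of the 4-nitrophenyl member, C1-O4 is less advanced than C3-N2, and C3-N2 is further along than C1-O4 at the transition state of the benzyl member.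

How evenly do C1-O4 and C3-N2 change? The transition states come out with a synchronicity of 0.29 at the transition state of the 4-nitrophenyl member, a synchronicity of 0.33 at the transition state of the 3-nitrophenyl member and a synchronicity of 0.32 at the transition state of the 4-cyanophenyl member. The other three come out with a synchronicity of 0.34 at the transition state of the 3,5-difluorophenyl member, a synchronicity of 0.35 at the transition state of the 4-bromophenyl member and a synchronicity of 0.67 at the transition state of the benzyl member.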